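`O=C1c2c(O)c([OH:4])[c:6]([I:2])c(=O)n2CCN1Cc1ccc(F)cc1.[Cu:1]<-1([N:3]2CCCC2=[O:5])<-[n]2ccc(C(C)(C)C)cc2-c2[n]1ccc(C(C)(C)C)c2`

We begin with the organic partner, a pyridinone fused to a piperazinone, with I2 sitting on C6 of the pyridinone ring, a ring carbonyl on one side of C6 and a hydroxy group on the other: `O=C1c2c(O)c([OH:4])[c:6]([I:2])c(=O)n2CCN1Cc1ccc(F)cc1.[Cu:1]<-1([N:3]2CCCC2=[O:5])<-[n]2ccc(C(C)(C)C)cc2-c2[n]1ccc(C(C)(C)C)c2>>[Cu:1]<-1([I:2])([c:6]2c(n3CCN(Cc4ccc(cc4)F)C(=O)c3c(c2[OH:4])O)=O)([N:3]2CCCC2=[O:5])<-[n]2ccc(cc2-c2cc(C(C)(C)C)cc[n]12)C(C)(C)C`. A second hydroxy group sits next along the ring, and the piperazinone carries a fluorobenzyl group on its amide nitrogen. The neural network potential OrbMol v2 yielded the coordinates and energies. Now we turn to the metal partner. In the starting complex Cu1 carries di-tert-butylbipyridine and a deprotonated pyrrolidinone. The pyrrolidinone sits on Cu1 through its nitrogen N3, and O5 is its carbonyl oxygen. H4 belongs to the hydroxy group on the carbon next to C6. The two molecules lie together as one complex at the start. At the start the aryl halide lies beside the complex and is not bound to Cu1, so the barrier holds its whole approach. What happens here is the cleavage of an aryl-halogen bond at a neutral copper complex, an oxidative addition. In the drawing Cu1-C6 and Cu1-I2 form, and C6-I2 breaks.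

The drawing leaves us with questions. How far apart do C6 and I2 stand at the transition state? Does Cu1 already hold C6 and I2 at their final distances there? What happens to the angles at the metal? Does H4 stay near O5 while the heavy atoms move? Which spin do we assign? All three points were treated with paired spins, as a singlet.

We take the shape first, beginning with the breaking bond. C6-I2 comes to 2.55 Å at the saddle point, against 2.07 Å before the step and 3.02 Å after the step. Then we look at the two new contacts on the metal. At the saddle point Cu1-C6 is 1.96 Å, after the step 1.91 Å, and Cu1-I2 is 2.48 Å at the saddle point and 2.49 Å after the step. Next we read the angles at Cu1. The angle C6-Cu1-I2 passes from 69° at the saddle to 86° after the step, and the angle N3-Cu1-C6 moves from 89° in the transition structure to 85° after the step. Cu1-N3 runs from 1.98 Å in the transition state to 1.90 Å after the step. The distance H4···O5 goes from 1.5 Å through 1.6 Å at the saddle to 1.7 Å.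

Now we come to the energies. OrbMol v2 was fitted to ωB97M-V/def2-TZVPD; a small network taught at this level on similar steps corrected its electronic energies. Zero-point energy is left out of the electronic energies. The scale is gas-phase electronic energy, from the first minimum, unless noted. The path passes through a saddle point 35.4 kcal/mol above the start in electronic energy. The start is one located arrangement of the partners, in one conformer, which need not be the lowest. Counted from the start, the final form is 27.8 kcal/mol higher in electronic energy, and the final form faces a return barrier of 7.6 kcal/mol in electronic energy. The thermal terms stem from the uncorrected potential. With those terms we arrive at a free energy barrier of 31.7 kcal/mol at 298 K and one atmosphere (low modes after Grimme). In free energy at 298 K, the end minus the start is 23.9 kcal/mol. Just this step of the cycle was calculated.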